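Question: which bonds change in `c1cncc([C:7]2=[CH:2][CH2:8]C[CH2:4]2)c1>>c1cncc([C:7]2=[CH:4]C[CH:8]=[CH:2]2)c1.[H][H]`, and how high is the barrier of this step?

Answer: the reactant is a cyclopentene bearing a pyridine ring on its double bond. The five-membered ring runs C7, C2, C8, an unlabelled methylene carbon, C4 and back to C7, and its one double bond is C7-C2. The pyridine ring stands on C7, and one carbon lies between its point of attachment and the ring nitrogen. C2 bears a single hydrogen, and it keeps that hydrogen on both sides of the reaction.

A methylene group flanks the double bond on each side. C4 is bonded directly to C7, the carbon that bears the pyridine ring, and C8 is bonded to C2. H4 is one of the two hydrogens on C4, and H8 is one of the two on C8. C4 and C8 are also linked through the unlabelled methylene carbon, which remains a methylene group in the product. No atom in the reactant or in either product carries a formal charge.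

The products are `[CH:8]1=[CH:2][C:7](c2cccnc2)=[CH:4]C1` and `[H][H]`, so the step takes dihydrogen out of the ring. H4-C4 breaks, C8-H8 breaks and H4-H8 forms: two bonds break and one forms. C4 and C8 each keep one hydrogen and need a new partner for the electrons left behind, so the double bonds in the ring rearrange. C4-C7 rises to a double bond, C2-C8 rises to a double bond, and C7-C2 drops to a single bond. The result is a cyclopentadiene with the pyridine ring on C7, an inner carbon of the diene. No carbon-carbon bond forms or breaks, the ring keeps its five members, and the pyridine ring is the same on both sides as drawn. All six changes belong to this one step.

No structure was relaxed in a solvent: each number there rests on single points at the gas-phase geometries and is set against the gas phase; energies are electronic, at B3LYP-D3(BJ)/def2-SVP, the barrier counted from the minimum at the reactant end of the path; 0.5 kcal/mol or less counts as about the same. For the departure of H4 and H8 as one molecule, the calculation finds a barrier of 61.2 kcal/mol in the gas phase. For acetonitrile, the conductor-like model lowers the barrier by 0.5 kcal/mol; SMD lowers it by 0.3 kcal/mol: both count as about the same as in the gas phase. For toluene, the conductor-like model lowers the barrier by 0.3 kcal/mol; SMD raises it by 0.1 kcal/mol: both count as about the same as in the gas phase. Acetonitrile and toluene leave the barrier about where the other does, 0.2 kcal/mol apart, both in the conductor-like model. The charges are IAO charges. The named atoms are the departing hydrogens H4 and H8, the methylene carbons C4 and C8 that bear them, and the double-bond carbons C7 and C2; at them H4-C4 and C8-H8 break, H4-H8 forms, C4-C7 and C2-C8 rise to double bonds, and C7-C2 drops to a single bond. Signs aside, the named atoms bear 0.37 e less charge at the transition state than at the reactant end of the path. Take 100 steps computed alike whose named atoms bear over 0.10 e less charge, signs aside, at the transition state: acetonitrile in the conductor-like model lowers the barrier in 31 of them, leaves it about the same in 36 and raises it in 33; this step is among the 36 with about the same barrier; in SMD acetonitrile leaves this step's barrier about the same.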